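Student: How high is the barrier for this ring closure, and how does the number move when the level of theory changes?

Let us begin with the open chain, `C[C-:7]=[N+:3]=[CH:6]/[N:5]=[N:2]/N`. C7 carries a methyl group and a formal negative charge, and it is doubly bonded to N3, which carries the formal positive charge. N3 is doubly bonded on its other side to C6, a carbon with one hydrogen. C6 is joined by a single bond to N5, N5 is doubly bonded to N2, and N2 bears an amino group at the end of the chain. The two ends of this chain are C7 and N2.

In the product, `C[c:7]1[n:2](N)[n:5][cH:6][n:3]1`, these two ends are joined. N2-C7 forms, and it is the one new bond of the step; no bond breaks. The drawn product is a ring of five atoms that keeps the methyl group on C7 and the amino group on N2. At the saddle point the reacting atoms C7, N3, C6, N5 and N2 likewise form a ring of five atoms.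

The saddle point and the minima on both sides of it were optimised at B3LYP-D3(BJ)/def2-SVP in the gas phase. The other two levels are single points on those structures. Here a convention is needed: energies are given in electronic energy at B3LYP-D3(BJ)/def2-SVP in the gas phase, unless something else is named, and a barrier is counted from the minimum at the reactant end of the path.

What is open, then? How does the barrier respond when the same functional and basis set are used with the dispersion term left off? How does it respond on going to another functional with another basis set? And how high is the climb from the chain at each of the three levels?

The shifts come before the barriers. For the level that differs in the dispersion term, going from B3LYP-D3(BJ)/def2-SVP to B3LYP/def2-SVP//B3LYP-D3(BJ)/def2-SVP, in electronic energy in the gas phase, moves the barrier, counted from the minimum at the reactant end of the path, by 0.7 kcal/mol, which counts as about the same. For the remaining level, going from B3LYP-D3(BJ)/def2-SVP to ωB97M-V/def2-TZVP//B3LYP-D3(BJ)/def2-SVP, in electronic energy in the gas phase, moves the barrier, counted from the minimum at the reactant end of the path, by 0.5 kcal/mol, which counts as about the same.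

Now the reaction energies. At the geometry's own level the closure has a reaction energy in electronic energy between the minima at the two ends of the path at B3LYP-D3(BJ)/def2-SVP in the gas phase that comes to -63.3 kcal/mol. The next level yields a reaction energy in electronic energy between the minima at the two ends of the path at B3LYP/def2-SVP//B3LYP-D3(BJ)/def2-SVP in the gas phase that comes to -61.8 kcal/mol. From the remaining level comes a reaction energy in electronic energy between the minima at the two ends of the path at ωB97M-V/def2-TZVP//B3LYP-D3(BJ)/def2-SVP in the gas phase that comes to -72.7 kcal/mol.

That leaves your question about the height of the barrier itself: with the saddle point and the minima on both sides kept as optimised at B3LYP-D3(BJ)/def2-SVP, the barrier in electronic energy above the minimum at the reactant end of the path in the gas phase comes to 1.2 kcal/mol at B3LYP-D3(BJ)/def2-SVP, 2.0 kcal/mol at B3LYP/def2-SVP and 0.8 kcal/mol at ωB97M-V/def2-TZVP.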